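`Cc1c[c:2]([N:6]([CH2:1]c2cnc(C)n2Cc2ccc(C#N)cc2)[C:5]([CH:3]2CC2)=[O:4])ccc1S(=O)(=O)c1ccccc1`

We begin at C5-N6, the bond that turns in this molecule: `Cc1c[c:2]([N:6]([CH2:1]c2cnc(C)n2Cc2ccc(C#N)cc2)[C:5]([CH:3]2CC2)=[O:4])ccc1S(=O)(=O)c1ccccc1`. The step is a rotation around the bond from carbon to nitrogen in an N-aryl amide. On the carbonyl side, C5 carries O4 and C3, the methine carbon of a cyclopropane ring. On the nitrogen side, N6 carries two carbon groups. C2 belongs to a benzene ring, which holds a phenylsulfonyl group across the ring from C2 and a methyl group beside that sulfonyl group. C1 is a methylene that leads to an imidazole ring; this ring has its own methyl group and a benzyl group on a ring nitrogen, and a nitrile sits at the far end of the benzyl ring. The energies and coordinates were computed with a neural network potential, OrbMol v2. The drawing leaves several questions open. Which group on N6 sits beside O4 at each end of the step? How far does C5-N6 stretch on the way? Does N6 keep its three bonds in a single plane? Does any other bond turn along with C5-N6? What does the climb cost, and which form lies uphill?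

C2 and C1 trade places: C2 is on the side of O4 at the start, C1 at the end. The torsion O4-C5-N6-C1 goes from about 170° through 89° at the saddle to about 20°, and the torsion angle O4-C5-N6-C2 runs from about -5° at the start to -83° in the transition state and to about -150° at the end. A turn about C2-N6 comes with the motion. C5-N6 passes from 1.38 Å at the start to 1.45 Å at the transition state and to 1.40 Å at the end. The total of the bond angles around N6 is 360° at the start, about 360° at the saddle and 360° at the end. Just one of the two paths over the top was followed. Now we check the neighbouring bonds at C5. C5-O4 reads 1.20 Å at the saddle point, against 1.22 Å at the start and 1.21 Å at the end, and C5-C3 goes from 1.49 Å at the start to 1.47 Å at the saddle and to 1.49 Å at the end. OrbMol v2 aims to copy ωB97M-V/def2-TZVPD. We turn to the energies. Energies are gas-phase electronic energy, counted from the starting form, where nothing else is named. The step takes a climb of 9.9 kcal/mol in electronic energy to the saddle point, and the thermal correction gives a free energy barrier of 9.4 kcal/mol at 298 K and one atmosphere (low modes treated after Grimme). One initial conformer lies behind the barrier. The step ends 2.9 kcal/mol above its start in electronic energy, and in free energy at 298 K, end minus start is 3.2 kcal/mol. From the end form, the saddle point stands at a barrier of 7.0 kcal/mol in electronic energy for the way back. In solution, though, an N-alkyl anilide as a rule prefers the form with its aryl group away from the carbonyl oxygen, which is this step's end, so the uphill sign of this one pair of conformers is no guide to the equilibrium.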